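`n1c(-c2ccc(cc2)Cl)oc([S:8][CH2:3][C:9]([NH:4][c:6]2[n:5]ccc(-c3ccc(cc3)C)n2)=[O:2])[n:7]1`

The part that moves is the bond C9-N4, between the carbonyl carbon C9 and the nitrogen N4, which carries H4 and the pyrimidine ring at C6. The molecule is `n1c(-c2ccc(cc2)Cl)oc([S:8][CH2:3][C:9]([NH:4][c:6]2[n:5]ccc(-c3ccc(cc3)C)n2)=[O:2])[n:7]1`. The motion is a rotation around the bond from carbon to nitrogen in an N-aryl amide. On the acyl side, the methylene C3 leads through the sulfur S8 to an oxadiazole ring that holds N7 and bears a chlorophenyl group, and the pyrimidine ring bears a methylphenyl group. The source of energies and geometries is the neural network potential OrbMol v2.

A forecast came first, made from a note on the starting form, the drawing and the kind of step, with no number in view. The forecaster read H4 as lying on the side of O2, with the pyrimidine ring away from the oxygen and beside C3, and took this as the less usual cis amide turning towards the normal trans arrangement. The end was judged to lie below the start, though by less than usual: the ring nitrogens beside C6 offered their lone pairs to O2 and added some repulsion, while H4 could reach towards S8 or N7 and give some stabilisation back. The barrier was thought to depend on how much amide resonance was lost. The electron-poor pyrimidine already drew the lone pair of N4 into the ring and weakened the double-bond character of C9-N4, that lone pair could still conjugate with the ring at the saddle, the sulfanyl methylene counted for little, and the higher cis minimum trimmed the climb further. At the saddle the axis was pictured stretching towards a single bond between a trigonal carbon and a somewhat pyramidal nitrogen.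

The calculation now answers the forecast. Gas-phase electronic energy is meant, measured from the starting minimum, unless said otherwise. The calculation shows a climb of 10.4 kcal/mol in electronic energy to the saddle point and a free energy barrier of 10.4 kcal/mol at 298 K and one atmosphere (low modes after Grimme). The barrier rests on a single initial conformer. The guess for the barrier in electronic energy, 12.0 kcal/mol, came out 1.6 kcal/mol too high. OrbMol v2 approximates ωB97M-V with def2-TZVPD. The end minus the start is 0.1 kcal/mol in electronic energy, too little to call one the lower. In free energy at 298 K the end lies at 0.3 kcal/mol against the start.

The geometry follows. The side of O2 is held by H4 in the starting form and by C6 in the final form. The dihedral angle O2-C9-N4-H4 reads 117° at the top of the barrier, against about 5° in the starting form and about 170° in the final form. The dihedral angle O2-C9-N4-C6 passes from about -175° in the starting form to -99° at the top of the barrier and to about 0° in the final form. At the top of the barrier H4 and C6 straddle the carbonyl plane and lean away from O2. In the starting form C9-N4 is 1.38 Å, at the top of the barrier 1.43 Å, in the final form 1.37 Å. The guess for the axis at the transition state, 1.45 Å, turned out 0.02 Å too long. In the starting form the angle sum at N4 is 360°, at the top of the barrier about 350°, in the final form 359°. At the top of the barrier C9-C3 stands at 1.53 Å; it is 1.52 Å in the starting form and 1.53 Å in the final form. The twist about C6-N4 (zero when flat) moves from about 10° through about 10° at the top of the barrier to about 15°. C9-C3 turns as well on the way. In the starting form the torsion N4-C9-C3-S8 is about 170°, at the top of the barrier 132°, in the final form about 85°. The contact H4···N7 measures 2.5 Å at the top of the barrier, against 4.3 Å in the starting form and 2.1 Å in the final form. Only one of the two paths over the top was computed.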